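`CCO[C:6]1=[C:3](Cl)[C:4](=[O:5])[C:7](=[O:2])[O:8]1>>CCO[C:6]([C:3](Cl)=[C:4]=[O:5])=[O:8].[C-:7]#[O+:2]`

`CC(=O)c1ccc([C:6]2=[C:3](Cl)[C:4](=[O:5])[C:7](=[O:2])[O:8]2)cc1>>CC(=O)c1ccc([C:6]([C:3](Cl)=[C:4]=[O:5])=[O:8])cc1.[C-:7]#[O+:2]`

One class holds both reactions shown: taken from left to right as drawn, either one is a loss of carbon monoxide from a furan-2,3-dione to an alpha-oxoketene.

A single group on C6 separates the ethoxy member from the 4-acetylphenyl member: an ethoxy group in the one, a 4-acetylphenyl group in the other. On the left-hand side of each reaction stands one molecule, a five-membered ring of C6, C3, C4, C7 and O8, with a double bond between C3 and C6 and carbonyl groups on the neighbouring atoms C4 and C7. On the right-hand side stand two molecules. One is the alpha-oxoketene, an open chain in which C6 carries O8 as a carbonyl oxygen and C3, C4 and O5 make up the ketene end. The other is carbon monoxide, made up of C7 and O2.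

Two bonds of the left-hand side are gone on the right: O8-C7 breaks and C7-C4 breaks. O8-C6 rises to a double bond, C4-C3 rises to a double bond, C7-O2 rises to a triple bond, and C3-C6 drops to a single bond.

C6 is itself an atom whose bonds change, and the varied group sits on it on both sides: on a ring carbon at the left, on a carbonyl carbon at the right. In the ethoxy member the group is attached to C6 through its oxygen, which makes the right-hand chain an ester. In the 4-acetylphenyl member a carbon of the benzene ring is attached to C6, which makes that chain a ketone. The acetyl group stands para on that benzene ring, further off from the atoms whose bonds change.

Both reaction energies are defined alike: the difference between the separate, relaxed molecules of the two sides, with the left-hand side subtracted; structures are not part of the comparison: reactants and products are the gas-phase ones in both media; lower means more negative or less positive, and a lower member is named only where the two differ by more than 1.0 kcal/mol; only the medium changes; the reaction energies stay electronic and at B3LYP-D3(BJ)/def2-SVP.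

In the gas phase, 13.4 kcal/mol is computed as the reaction energy of the ethoxy member, 28.8 kcal/mol as that of the 4-acetylphenyl member; the ethoxy member's reaction energy is the lower of the two, by 15.4 kcal/mol.

In a conductor-like polarizable continuum model of acetonitrile the reaction energy of the ethoxy member is 16.9 kcal/mol and that of the 4-acetylphenyl member 30.7 kcal/mol; the difference comes to 13.8 kcal/mol, and the lower value belongs to the ethoxy member.

Subtracting the ethoxy member's reaction energy from the 4-acetylphenyl member's gives the energy of a formal exchange: the 4-acetylphenyl member's reaction forwards, the ethoxy member's backwards.

On going from the gas phase to the conductor-like model of acetonitrile the reaction energy of the ethoxy member shifts by +3.5 kcal/mol, the one of the 4-acetylphenyl member by +1.9 kcal/mol; with its sign, the difference is +15.4 kcal/mol before and +13.8 kcal/mol after the change, 1.6 kcal/mol apart.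

For this class the count runs over 341 pairs, which draw on 235 reactions: signs aside, the median is 1.7 kcal/mol for a reaction energy's shift and 0.4 kcal/mol for a difference's change, and 1.0 kcal/mol bounds the change in eight pairs out of ten; a lower member can be named in the gas phase in 196 pairs: in the conductor-like model of acetonitrile the same member is lower in 185, the other in 1, and the call is too close in 10; that count includes this pair.

Looking ahead to the next pair of this class, estimate the difference in the conductor-like model of acetonitrile by the one in the gas phase; eight times out of ten the two lie within 1.0 kcal/mol; the ranking is kept in 185 of 196 ranked pairs; one reaction energy alone shifts by 1.7 kcal/mol in the median, at least double the 0.4 kcal/mol of a difference; whether the continuum model is right in itself, these counts do not say.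

This pair: a change of 1.6 kcal/mol in the difference, outside the 1.0 kcal/mol that covers eight pairs in ten; and the ethoxy member keeps the lower reaction energy from the gas phase to the conductor-like model of acetonitrile.

How often such an estimate holds was counted on some computed cases of the class; for further cases it may hold less often.

B3LYP-D3(BJ)/def2-SVP puts the gas-phase reaction energies too high: on the same geometries ωB97M-V/def2-TZVP gives +6.7 kcal/mol for the ethoxy member and +20.1 kcal/mol for the 4-acetylphenyl member.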